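On the left of the board we draw `C[N-:1][N+:3]#[C:9]C(F)(F)F`: a methyl group sits on N1, a trifluoromethyl group sits on C9, and N3 stands between them. N1 carries the negative formal charge and N3 the positive one. Beside it we draw `CS(=O)(=O)/[CH:2]=[CH:7]/C`, with a methylsulfonyl group on C2, a methyl group on C7, and a double bond joining those two carbons. C2 and C7 each also carry one hydrogen. We have two terminal atoms on one molecule, N1 and C9, and two carbons on the other, and we can pair them in two ways.

One pairing is the methylsulfonyl-bearing carbon at carbon path, `C[N-:1][N+:3]#[C:9]C(F)(F)F.CS(=O)(=O)/[CH:2]=[CH:7]/C>>CS(=O)(=O)[C@@H:2]1[C:9](C(F)(F)F)=[N:3][N:1](C)[C@H:7]1C`. Here C9-C2 forms and N1-C7 forms. The other pairing is the methylsulfonyl-bearing carbon at nitrogen path, `C[N-:1][N+:3]#[C:9]C(F)(F)F.CS(=O)(=O)/[CH:2]=[CH:7]/C>>CS(=O)(=O)[C@@H:2]1[N:1](C)[N:3]=[C:9](C(F)(F)F)[C@H:7]1C`. Here C9-C7 forms and N1-C2 forms. On both paths C2-C7 drops to a single bond and N3-C9 drops from a triple to a double bond. Each product holds a five-membered ring of N1, N3, C9, C2 and C7. In one ring the sulfonyl group sits on the carbon next to C9, and in the other it sits on the carbon next to N1.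

What would we say from the structures alone? The forecaster reasoned that the sulfonyl group would make C7 the electrophilic end of the alkene. It reasoned that C9 would be the nucleophilic end of its molecule, and that N1 would then pair well with C2. The forecaster thought that a bond from C9 to C7 would also keep the trifluoromethyl group away from the sulfonyl group. The forecaster expected that the methylsulfonyl-bearing carbon at nitrogen path would have the lower barrier.

Barriers are counted from the separated molecules; unless something else is named they are given in electronic energy, in the gas phase, at ωB97M-V/def2-TZVP//B3LYP-D3(BJ)/def2-SVP. The blind forecast that the methylsulfonyl-bearing carbon at nitrogen path would have the lower barrier does not hold: the barrier in electronic energy above the separated molecules at ωB97M-V/def2-TZVP//B3LYP-D3(BJ)/def2-SVP in the gas phase on the methylsulfonyl-bearing carbon at carbon path, 2.2 kcal/mol, and that on the methylsulfonyl-bearing carbon at nitrogen path, 2.4 kcal/mol, are about the same.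

We turn to the saddle points. On the methylsulfonyl-bearing carbon at carbon path the reacting atoms form a ring of five atoms at the transition state. The optimised structure has C9-C2 at 2.32 Å and N1-C7 at 2.36 Å at the transition state of the methylsulfonyl-bearing carbon at carbon path. The rival saddle point has C9-C7 at 2.21 Å and N1-C2 at 2.52 Å at the transition state of the methylsulfonyl-bearing carbon at nitrogen path.

The common zero lets us set these two saddle points against each other. In the calculation, the barrier in electronic energy above the separated molecules at ωB97M-V/def2-TZVP//B3LYP-D3(BJ)/def2-SVP in the gas phase of the methylsulfonyl-bearing carbon at nitrogen path and that of the methylsulfonyl-bearing carbon at carbon path lie 0.2 kcal/mol apart, which counts as about the same. The methylsulfonyl-bearing carbon at carbon path and the methylsulfonyl-bearing carbon at nitrogen path lie too close to name a winner.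

For the bonds we need a measure, and here bond orders are Wiberg bond orders in the IAO basis, at B3LYP-D3(BJ)/def2-SVP. How far have the forming bonds come at the two saddle points? The mean share of their change in bond order that the two forming bonds have made at the transition state of the methylsulfonyl-bearing carbon at carbon path, 23%, and that at the transition state of the methylsulfonyl-bearing carbon at nitrogen path, 24%, are about the same. On their position along the path, the transition state is early in both paths.

Then we ask whether the two new bonds of each path keep pace with each other. N1-C7 and C9-C2 are about equally far along at the transition state of the methylsulfonyl-bearing carbon at carbon path. Setting the two paths side by side on this question, the synchronicity at the transition state of the methylsulfonyl-bearing carbon at nitrogen path, 0.78, is smaller than that at the transition state of the methylsulfonyl-bearing carbon at carbon path, 0.98.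

Now we look across to the two products, where the reaction energy in electronic energy between the separate, relaxed molecules of the two sides at ωB97M-V/def2-TZVP//B3LYP-D3(BJ)/def2-SVP in the gas phase on the methylsulfonyl-bearing carbon at carbon path, -73.1 kcal/mol, and that on the methylsulfonyl-bearing carbon at nitrogen path, -73.4 kcal/mol, are about the same. To finish, we add a second pair of barriers to the board, where the barrier in electronic energy above the separated molecules at B3LYP-D3(BJ)/def2-SVP in the gas phase on the methylsulfonyl-bearing carbon at carbon path, -5.2 kcal/mol, and that on the methylsulfonyl-bearing carbon at nitrogen path, -5.7 kcal/mol, are about the same.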